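I start with what is drawn. The diene is `CC/[CH:7]=[CH:5]/[CH:2]=[CH2:1]`. C1 is a bare methylene end, C2 and C5 are the inner carbons, and C7 at the other end carries an ethyl group. The second molecule is `C[C:3]([N+](=O)[O-])=[CH2:4]`. C3 carries a methyl group and a nitro group, and C4 is a bare methylene end.

Two new bonds must close a six-membered ring. I see two ways to pair the ends. One way joins C1 to C4 and C7 to C3. That is the ortho pairing, and its exo path is `CC/[CH:7]=[CH:5]/[CH:2]=[CH2:1].C[C:3]([N+](=O)[O-])=[CH2:4]>>CC[C@H:7]1[CH:5]=[CH:2][CH2:1][CH2:4][C@:3]1(C)[N+](=O)[O-]`. The other way joins C1 to C3 and C7 to C4. That is the meta pairing, and its endo path is `CC/[CH:7]=[CH:5]/[CH:2]=[CH2:1].C[C:3]([N+](=O)[O-])=[CH2:4]>>CC[C@@H:7]1[CH:5]=[CH:2][CH2:1][C@:3](C)([N+](=O)[O-])[CH2:4]1`. I commit to the count: two pairings, each with an exo and an endo path, so four paths from the same two molecules. On each path C1-C2 and C5-C7 drop to a single bond, C2-C5 rises to a double bond, and C3-C4 drops to a single bond.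

What would one expect from the structures alone? The forecaster reasoned that the nitro group would pull density out of the double bond and make C4 the carbon that wants to bond most tightly. The forecaster reasoned that the ethyl group would push density into the diene and give C1 the largest share of the occupied frontier orbital. The forecaster judged that C1 with C4 and C7 with C3 would be the matched pairing. The forecaster thought that the meta pairing would mismatch the orbital coefficients. Both meta paths should then sit above both ortho paths. The forecaster expected that an endo nitro group would gain a weak attraction between its oxygens and the developing pi system of C2 and C5. The forecaster expected that the exo arrangement would bump the methyl group against the inner hydrogens on C2 and C5. Endo should then lie below exo in each pairing.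

Now the barriers. The setting, unless another is named: electronic energy, ωB97M-V/def2-TZVP//B3LYP-D3(BJ)/def2-SVP, the gas phase, with a barrier measured from the separated molecules. The blind forecast that the barriers would rise in the order the endo ortho path, the exo ortho path, the endo meta path and the exo meta path holds as far as the calculation tells them apart: in rising order of the barrier in electronic energy above the separated molecules at ωB97M-V/def2-TZVP//B3LYP-D3(BJ)/def2-SVP in the gas phase: the exo ortho path, 15.0 kcal/mol, and the endo ortho path, 15.4 kcal/mol, about the same; the endo meta path, 17.0 kcal/mol, and the exo meta path, 17.3 kcal/mol, about the same.

I put the two ortho paths side by side. The barrier in electronic energy above the separated molecules at ωB97M-V/def2-TZVP//B3LYP-D3(BJ)/def2-SVP in the gas phase of the endo ortho path and that of the exo ortho path lie 0.4 kcal/mol apart, which counts as about the same. The exo ortho path and the endo ortho path lie too close to name a winner. Now I cross the pairings. The barrier in electronic energy above the separated molecules at ωB97M-V/def2-TZVP//B3LYP-D3(BJ)/def2-SVP in the gas phase of the exo ortho path lies 2.0 kcal/mol below that of the endo meta path. With exo on both sides, the barrier in electronic energy above the separated molecules at ωB97M-V/def2-TZVP//B3LYP-D3(BJ)/def2-SVP in the gas phase of the exo meta path lies 2.3 kcal/mol above that of the exo ortho path.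

I want to see the transition states themselves. Bond orders are Wiberg bond orders in the IAO basis and charges are IAO charges, at B3LYP-D3(BJ)/def2-SVP. The transition state is early in all four paths. Now I ask how far each new bond has come.

I begin with the ortho pairing. C1-C4 has made 47% of its change in bond order at the transition state of the exo ortho path, and C7-C3 has made 20% of its change in bond order. At the transition state of the exo ortho path, C1-C4 is further along than C7-C3. Its endo counterpart comes next. C1-C4 has made 48% of its change in bond order at the transition state of the endo ortho path, and C7-C3 has made 18% of its change in bond order. At the transition state of the endo ortho path, C7-C3 is less advanced than C1-C4.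

The meta pairing has different bonds to follow. C7-C4 has made 41% of its change in bond order at the transition state of the endo meta path, and C1-C3 has made 25% of its change in bond order. C7-C4 is further along than C1-C3 at the transition state of the endo meta path. I record both values for the exo counterpart as well: C7-C4 has made 42% of its change in bond order at the transition state of the exo meta path, and C1-C3 has made 26% of its change in bond order.

Then I look at the charges on the two carbons of the former double bond. The exo ortho path shows -0.25 e on C4 at the transition state of the exo ortho path beside 0.03 e on C3. The endo ortho path shows -0.24 e on C4 at the transition state of the endo ortho path beside 0.03 e on C3. The endo meta path shows -0.26 e on C4 at the transition state of the endo meta path beside 0.04 e on C3. The exo meta path shows -0.26 e on C4 at the transition state of the exo meta path beside 0.04 e on C3.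

I finish with the product side of all four paths. In rising order of the reaction energy in electronic energy between the separate, relaxed molecules of the two sides at ωB97M-V/def2-TZVP//B3LYP-D3(BJ)/def2-SVP in the gas phase: the exo meta path, -48.5 kcal/mol, and the endo meta path, -48.1 kcal/mol, and the endo ortho path, -47.5 kcal/mol, and the exo ortho path, -47.5 kcal/mol, about the same.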